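`CC[S@:2](=O)[O:9][CH2:8][C:3]#[C:7]c1ccc(C)cc1`

The bonds to be made and broken are C7-S2, which has to form, and C8-O9, which has to break, in this drawing of the step: `CC[S@:2](=O)[O:9][CH2:8][C:3]#[C:7]c1ccc(C)cc1>>CC[S:2](=O)(=[O:9])[C:7](c1ccc(C)cc1)=[C:3]=[CH2:8]`.

The step drawn here, read from left to right, is a [2,3] rearrangement of a propargyl sulfinate to an allenyl sulfone.

The reactant, `CC[S@:2](=O)[O:9][CH2:8][C:3]#[C:7]c1ccc(C)cc1`, is a sulfinate ester. Its sulfur, S2, bears an ethyl group, a doubly bonded oxygen that carries no label, and O9, the singly bonded oxygen that ties it to the carbon chain. S2 is drawn as a stereocentre. O9 is joined to C8, a methylene carbon, and C8 is joined to C3, one end of a carbon-carbon triple bond. The other end of that triple bond, C7, bears a para-tolyl group.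

The product, `[CH2:8]=[C:3]=[C:7](c1ccc(C)cc1)[S:2](=O)(=[O:9])CC`, is a sulfone. S2 now carries two doubly bonded oxygens, and the drawing gives it no stereo mark. C7, C3 and C8 make up an allene, with C8 as its methylene end, and C7 bears both the para-tolyl group and S2.

Beyond the new bond and the broken one, three drawn bonds change their order. O9-S2 rises to a double bond. C3-C8 rises to a double bond. C7-C3 drops from the triple bond of the reactant to a double bond.

At the saddle point the reacting atoms S2, O9, C8, C3 and C7 form a ring of five atoms.

The geometries are those optimised in the gas phase, and a solvent model enters by single-point energies on them; one level serves throughout, B3LYP-D3(BJ)/def2-SVP, and the energies are electronic; each barrier stands above the reactant at its lowest located minimum.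

For this step the calculation gives a barrier of 33.3 kcal/mol in the gas phase and of 32.1 kcal/mol in a conductor-like polarizable continuum model of toluene, a shift of -1.2 kcal/mol with the change of medium.

Across the 85 steps counted in this class, the barrier shifts by a median of -1.0 kcal/mol, in eight of ten steps by -1.6 kcal/mol to -0.7 kcal/mol; this step does not belong to those counted and lies within that span.

With a further step of the class in view, its barrier in the gas phase less 1.0 kcal/mol stands for the one in the conductor-like model of toluene; the margin that goes with the estimate is 0.6 kcal/mol (so far does the span reach from its median); the margin is as wide as the shift scatters in the class and says nothing of a model's accuracy; more than half of the median shift is margin here (0.6 kcal/mol of 1.0 kcal/mol): the direction carries to a further step, the size much less so.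

With this step's own numbers the rule reads 33.3 kcal/mol less 1.0 kcal/mol, or 32.3 kcal/mol, and the calculation in the conductor-like model of toluene has 32.1 kcal/mol, so that 0.2 kcal/mol lies between the two, inside the margin; had nothing been taken off, 1.2 kcal/mol would lie between the two. A basis as small as def2-SVP describes oxidised sulfur poorly. B3LYP-D3(BJ)/def2-SVP puts this step's gas-phase barrier too high: on the same geometries ωB97M-V/def2-TZVP gives 28.0 kcal/mol.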